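Read from the drawn structures, the reactant `C[C:1](C)(C=[C:7]=[O:3])[CH:8]=O` is built around the quaternary carbon C1. It carries two methyl groups, a formyl group whose carbon is C8, and a two-carbon chain that ends in the ketene carbon C7 with its oxygen O3. The product `C[C:1]1(C)C=[C:7]1[O:3][CH:8]=O` holds a ring of three carbon atoms with one double bond, and the formyl group now sits on oxygen as a formate ester. The bookkeeping is short. The bond C1-C8 breaks. The bond C8-O3 forms. The bond C1-C7 forms and gives the ring of the product. The bond C7-O3, drawn double in the ketene, drops to a single bond. The atoms C1, C7, O3 and C8 make up a ring of four atoms at the transition state.

A forecast made from the structures alone went as follows. The forecaster reasoned that the ketene oxygen would act as a nucleophile toward the formyl carbon, so that the natural opening motion should be the transfer of the formyl group. It reasoned that the bond from the quaternary carbon to the formyl carbon would give way during that transfer, and that ring closure would come as a second motion. From this the forecaster expected C1-C8 to change before C1-C7, and it expected two distinguishable stages within a single barrier. The forecaster judged that the step should run uphill toward a small unsaturated ring, so it expected a late transition state. It argued that the loss of a carbon-carbon bond, the making of the small ring and the loss of the cumulene would each cost energy, and that the methyl groups would help only slightly.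

Two conventions are needed for the computed path. As to energies, what follows is electronic energy at B3LYP-D3(BJ)/def2-SVP in the gas phase wherever nothing else is named, with each barrier counted from the minimum at the reactant end of the path. As to the bonds, by bond order is meant the Wiberg bond order in the IAO basis.

The place to examine is the top of the profile, where all three distances within the four-atom ring deserve attention. In the calculation, 49% into the stretch of the path in which the bonds change, the electronic energy at B3LYP-D3(BJ)/def2-SVP in the gas phase stands at 78.3 kcal/mol above the minimum at the reactant end of the path; C1-C7 is 1.75 Å long (bond order 0.49), C8-O3 is 1.80 Å long (0.40), C1-C8 is 2.19 Å long (0.30). This point is the saddle point itself: the transition state comes at 49% of the stretch of the path in which the bonds change. On its position, the blind forecast that the transition state would be late does not hold: judged by how far the bond changes have come, the transition state is central.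

Beyond the summit, what matters is what remains of the old carbon-carbon contact and where the two new contacts stand. On the product side, 76% into the stretch of the path in which the bonds change, the electronic energy at B3LYP-D3(BJ)/def2-SVP in the gas phase stands at 59.7 kcal/mol above the minimum at the reactant end of the path; C1-C7 is 1.54 Å long (bond order 0.85), C8-O3 is 1.49 Å long (0.80), C1-C8 is 2.47 Å long (0.05).

How are the bond changes spread along the path? The blind forecast that the path would run in two stages does not hold: the path runs in one stage. Concerning the sequence of the breaking bond and the ring-closing bond, the forecast that C1-C8 would change before C1-C7 along the path has the bond orders leaning in its favor: they put C1-C8 ahead, though the lead is not wide enough on every measure for a firm call.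

There remains the height of the summit. The path itself has a barrier in electronic energy above the minimum at the reactant end of the path at B3LYP-D3(BJ)/def2-SVP in the gas phase that comes to 78.3 kcal/mol. A single-point evaluation on the same geometries yields a barrier in electronic energy above the minimum at the reactant end of the path at ωB97M-V/def2-TZVP//B3LYP-D3(BJ)/def2-SVP in the gas phase that comes to 78.5 kcal/mol. For the barrier, the blind forecast of 50.0 kcal/mol for the barrier in electronic energy above the minimum at the reactant end of the path at B3LYP-D3(BJ)/def2-SVP in the gas phase came out 28.3 kcal/mol too low.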